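Question: given only the drawn structures of a silyl-substituted diene and a nitroalkene, how high is the barrier of their cycloaddition, how long are the two new bonds at the saddle point, and where on the path does that saddle point lie?

The forecaster could see the two reactants, the product, the list of bonds that change, the level of theory and the medium. It could see no energy, no length and no bond order from the calculation. The whole reaction is `C[Si](C)(C)[C:4]([CH:3]=[CH2:8])=[CH2:5].O=[N+]([O-])[CH:6]=[CH2:7]>>C[Si](C)(C)[C:4]1=[CH:3][CH2:8][CH2:7][C@@H:6]([N+](=O)[O-])[CH2:5]1`. To fix the names, partner A is `[CH2:8]=[CH:3][C:4](=[CH2:5])[Si](C)(C)C`, which bears C3, C4, C5 and C8, and partner B is `[CH2:7]=[CH:6][N+](=O)[O-]`, which bears C6 and C7. In the drawn structures the trimethylsilyl group stands on C4 and the nitro group stands on C6. C8-C7 forms and C5-C6 forms, so a six-membered carbon ring closes. C3-C4 rises to a double bond. C8-C3 drops to a single bond, C4-C5 drops to a single bond, and C7-C6 drops to a single bond.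

The forecaster reasoned that the nitro group would act as a strong acceptor and the silyl-bearing diene as a donor-like component. It reasoned that such a pairing should bring the barrier below that of an unactivated pair. The forecaster thought that the nitroalkene would be strongly polarized, so the two new bonds should be unequal at the saddle point. The bond to the unsubstituted carbon C7 was expected to be the shorter of the two, while the bond to the nitro-bearing carbon C6 was expected to remain long. The forecaster assumed a strongly exothermic reaction, so the saddle point should come early on the path. Both components would then still keep their original geometries for the greater part.

Now the calculation, beginning with geometry. The saddle point is the endo one, its reacting atoms form a ring of six atoms, and the vibrational analysis yields a single imaginary frequency of 417i cm-1. As to the course of the reaction, the path has a single stage. The optimised structure has C8-C7 at 2.14 Å at the transition state. On this distance, the forecast of 2.12 Å for C8-C7 came out 0.02 Å too short, which counts as a hit. The other new bond appears as C5-C6 at 2.46 Å. The forecast of 2.55 Å for C5-C6 came out 0.09 Å too long, which counts as a hit. For scale, the finished ring shows C8-C7 at 1.55 Å at the product end of the path and C5-C6 at 1.54 Å.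

Lengths tell how close the atoms are; how much bonding has been built is a separate question. A word on definitions: the charges are IAO charges and the bond orders are of Wiberg's kind, in the IAO basis, at B3LYP-D3(BJ)/def2-SVP. Between the two new bonds, the bond order of C8-C7 at the transition state, 0.41, is larger than that of C5-C6, 0.23. Set against the whole change from reactant to product, C8-C7 has made 40% of its change in bond order at the transition state, and C5-C6 has made 23% of its change in bond order. The bonds inside the two partners have begun to shift as well, with a bond order of 1.31 for C3-C4 and a bond order of 1.49 for C7-C6. Over both new bonds, the two forming bonds have made 32% of their change in bond order on average. Regarding the position of the saddle point on the path, the blind forecast that the transition state would be early holds: the transition state is early.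

Electrons also move between the two molecules at this point: partner A has given up 0.16 e of charge at the transition state. The frontier orbitals give the background to that direction of flow, because the gap from the HOMO of partner A to the LUMO of partner B at B3LYP-D3(BJ)/def2-SVP, 3.8 eV, is smaller than the gap from the HOMO of partner B to the LUMO of partner A at B3LYP-D3(BJ)/def2-SVP, 7.4 eV.

What remains is the energy. The convention is this: unless something else is named, an energy here is an electronic energy at ωB97M-V/def2-TZVP on geometries from B3LYP-D3(BJ)/def2-SVP in the gas phase, and a barrier is counted from the separated molecules. The product side lies at a -53.2 kcal/mol reaction energy in electronic energy between the separate, relaxed molecules of the two sides at ωB97M-V/def2-TZVP//B3LYP-D3(BJ)/def2-SVP in the gas phase. At the level of the geometry optimisation the reacting pair can be taken apart into what bending each molecule costs and what their contact returns. On the cost side, the electronic distortion energy of partner A at B3LYP-D3(BJ)/def2-SVP in the gas phase, 16.7 kcal/mol, is larger than that of partner B, 8.9 kcal/mol. The return is an electronic interaction energy of -23.0 kcal/mol between the two distorted partners at the transition state at B3LYP-D3(BJ)/def2-SVP in the gas phase. At that same level the climb comes out as a 2.7 kcal/mol barrier in electronic energy above the separated molecules at B3LYP-D3(BJ)/def2-SVP in the gas phase. The single-point energy on the same geometries gives an 11.7 kcal/mol barrier in electronic energy above the separated molecules at ωB97M-V/def2-TZVP//B3LYP-D3(BJ)/def2-SVP in the gas phase. Against this value, the blind forecast of 14.0 kcal/mol for the barrier in electronic energy above the separated molecules at ωB97M-V/def2-TZVP//B3LYP-D3(BJ)/def2-SVP in the gas phase came out 2.3 kcal/mol too high.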